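`Fc1ccc([C:7]#[N+:3][O-:5])cc1.C[C:8](C)=[CH2:1]`

Start with what hangs on the reacting atoms. One partner is a nitrile oxide: C7 carries a fluorophenyl ring, with the fluorine on the ring carbon opposite the one bonded to C7. C7 is joined by a triple bond to N3, which bears a positive formal charge and is bonded to O5, which bears a negative one. The other partner is isobutene: C1 is a bare methylene end with its two hydrogens, C8 carries two methyl groups and no hydrogen, and a double bond joins C1 to C8.

The reaction as drawn is `Fc1ccc([C:7]#[N+:3][O-:5])cc1.C[C:8](C)=[CH2:1]>>C[C:8]1(C)[O:5][N:3]=[C:7](c2ccc(F)cc2)[CH2:1]1`.

Reading across the arrow, two bonds form. C7 is joined to C1, and O5 is joined to C8, so the carbon with the aryl ring ends up on the methylene end, and the oxygen ends up on the carbon with the two methyl groups. C1-C8 drops to a single bond, and C7-N3 drops to a double bond. The formal charges drawn on N3 and O5 are gone in the product. Every atom of both partners is still there on the right of the arrow, and nothing leaves.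

The product is a neutral isoxazoline, and its ring has five atoms: going round, O5, N3, C7, C1 and C8. C8 now holds O5, C1 and its two methyl groups. C1 has become a ring methylene. C7 keeps the aryl ring and is double-bonded to N3. The fluorophenyl ring and the two methyl groups carry no labels, and as drawn their own bonds stay as they were.

At the saddle point, the reacting atoms C7, N3, O5, C8 and C1 form a ring of five atoms.

No structure was relaxed in a solvent: each number there rests on single points at the gas-phase geometries and is set against the gas phase; energies are electronic, at B3LYP-D3(BJ)/def2-SVP, the barrier counted from the complex of the two partners; 0.5 kcal/mol or less counts as about the same.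

The calculation finds a barrier of 15.2 kcal/mol in the gas phase.

In kcal/mol, acetonitrile moves the barrier up 0.1 in the conductor-like model and 0.0 in SMD, toluene 0.0 and up 0.3: none by more than 0.5, so all four count as about the same as in the gas phase.

Charges are IAO charges.

The labelled atoms are C7, N3 and O5 of the nitrile oxide and C1 and C8 of isobutene; C7-C1 and O5-C8 are the new bonds, C1-C8 drops to a single bond, and C7-N3 drops to a double bond.

Signs aside, the labelled atoms bear about as much charge at the transition state as at the reactant end of the path: within 0.10 e.

In every 100 of the 8,461 steps computed alike whose labelled atoms bear about as much charge, signs aside, at the transition state, within 0.10 e, acetonitrile in the conductor-like model lowers the barrier in 54, raises it in 13 and leaves it about the same in 33: this step belongs to the 33 with about the same barrier; in SMD acetonitrile leaves this step's barrier about the same.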